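Notes on this one, straight from the drawing. In `C[S@@:1](=[O:2])[CH2:4][CH2:7]CC#N` the sulfur S1 carries three things: a methyl group, the oxygen O2 on a double bond, and the methylene carbon C4. The sulfur also has a defined stereo mark. C4 bears two hydrogens and links S1 to C7. C7 bears two hydrogens as well, one of them named H7, and it carries the rest of the chain: one further methylene with the cyano group on it. This is a single open chain, and the drawing has no ring in it. The cyano group stands one methylene away from C7.

The whole reaction as drawn: `C[S@@:1](=[O:2])[CH2:4][CH2:7]CC#N>>C[S:1][OH:2].N#CC[CH:7]=[CH2:4]`.

As drawn, from left to right, this step is a sulfoxide syn elimination.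

One molecule goes in and two come out. Five named atoms take part: S1, O2, C4, C7 and H7. On the left, H7 sits on C7 and O2 sits on S1, with C4 and C7 forming the carbon link between sulfur and the hydrogen-bearing position. Two bonds break: H7-C7 and C4-S1. One bond forms: H7-O2. So H7 passes from carbon to oxygen inside the one molecule, and the sulfur parts from the chain. C7-C4, drawn single on the left, rises to a double bond, and S1-O2 drops to a single bond. The methyl group stays on S1, and the cyano group and its methylene are drawn unchanged on both sides.

The products are `C[S:1][OH:2]`, a sulfenic acid, and `[CH2:4]=[CH:7]CC#N`, a nitrile with an alkene at the end of its chain. O2 now bears the former H7, and the sulfur holds only its methyl group and O2, with its stereo mark gone. In the alkene, C4 is a terminal methylene, and C7 bears one hydrogen and the arm that ends in the cyano group.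

Counted from the reactant at its lowest located minimum; in this class one molecule passes through the saddle point; all at B3LYP-D3(BJ)/def2-SVP, geometries and harmonic frequencies too, as an ideal gas at 298.15 K and 1 atm.

From electronic to Gibbs free energy a barrier adds three changes: zero-point energy, thermal enthalpy, and entropy times minus the temperature.

This reaction's barrier: 22.6 kcal/mol in electronic energy, 19.3 kcal/mol in free energy; the correction is -3.3 kcal/mol.

Over 66 counted reactions of the class: a median of -4.0 kcal/mol, -4.8 kcal/mol to -3.1 kcal/mol for four in five; here it lies inside that range.

What to try on a further reaction of the class: take off 4.0 kcal/mol, allow a margin of 0.9 kcal/mol; at least four cases in five stayed inside that.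

Here: 22.6 kcal/mol less 4.0 kcal/mol leaves 18.6 kcal/mol, against 19.3 kcal/mol computed: 0.7 kcal/mol apart, inside the margin.

How often such an estimate holds was counted on some computed cases of the class; for further cases it may hold less often.

Oxidised sulfur needs a larger basis than def2-SVP. B3LYP-D3(BJ)/def2-SVP puts this step's electronic barrier too low: on the same geometries ωB97M-V/def2-TZVP gives 35.2 kcal/mol.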